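Trust only what the drawing shows: `O=C(C(F)(F)F)/[CH:8]=[S+:6]/[O-:7].c1cc(C[C:4]#[CH:3])co1>>O=C(C(F)(F)F)[C@H:8]1[S:6][O:7][C:4](Cc2ccoc2)=[CH:3]1`. C8 carries a hydrogen and a trifluoroacetyl group, and a double bond joins it to S6, which bears a formal plus charge and holds O7 with its formal minus charge. On the partner, C3 is the terminal alkyne carbon, with one hydrogen on it, and C4 carries a methylene group that leads off to a furan ring. Both of these groups are still in place in the product, the trifluoroacetyl group on C8 and the methylene group on C4.

As drawn, from left to right, this step is a 1,3-dipolar cycloaddition of a sulfine (a thiocarbonyl oxide) to an alkyne. This sulfine has two forms, and this step starts from the one with the larger group on carbon across from the oxygen; its barrier and reaction energy count from that form alone.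

Now check the bonds, one side of the arrow against the other. C8-C3 and O7-C4 are new bonds. The product as drawn contains a ring of five atoms. C8-S6 drops to a single bond. C3-C4 is drawn triple on the left and double on the right. S6-O7 is drawn single on both sides, and the formal charges on S6 and O7 are gone from the product.

Energies and distances lie outside the drawing and have to come from the calculation, on these terms. The setting, unless another is named: electronic energy, B3LYP-D3(BJ)/def2-SVP, the gas phase, with a barrier measured from the complex of the two partners. Charges are IAO charges and bond orders are Wiberg bond orders in the IAO basis.

Walking in from the reactant end, what separates C8 from C3, and O7 from C4? The point at 26% of the stretch of the path in which the bonds change has an electronic energy at B3LYP-D3(BJ)/def2-SVP in the gas phase of 14.6 kcal/mol above the complex of the two partners, with 2.32 Å for C8-C3 (bond order 0.21), 2.31 Å for O7-C4 (0.17).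

Where does the transition state lie? The transition state is reached at 38% of the stretch of the path in which the bonds change.

How far have the two forming bonds come there, counted in bond order? At the transition state the two forming bonds stand, on average, at 31% of their change in bond order; under 40% counts as early and over 60% as late, so it is early; the per cent of the stretch measures something else, the place on the way.

And how high is that top, on the path itself and at a second level? The path has a barrier that comes to 16.1 kcal/mol in electronic energy above the complex of the two partners at B3LYP-D3(BJ)/def2-SVP in the gas phase. Right beside it stands a barrier that comes to 24.5 kcal/mol in electronic energy above the complex of the two partners at ωB97M-V/def2-TZVP//B3LYP-D3(BJ)/def2-SVP in the gas phase.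

The path runs in one stage.

Now look again at C8-C3 and O7-C4, on the far side of the top: what do those atoms show there? The point at 96% of the stretch of the path in which the bonds change has an electronic energy at B3LYP-D3(BJ)/def2-SVP in the gas phase of 38.3 kcal/mol below the complex of the two partners, with 1.59 Å for C8-C3 (bond order 0.96), 1.47 Å for O7-C4 (0.97). From the point at 96% of that stretch the energy has 20.1 kcal/mol yet to fall to the minimum at the product end of the path. The calculation assigns the step a -58.4 kcal/mol reaction energy in electronic energy between the minima at the two ends of the path at B3LYP-D3(BJ)/def2-SVP in the gas phase. Oxidised sulfur needs a larger basis than def2-SVP. On the same geometries the more reliable ωB97M-V/def2-TZVP gives this step a reaction energy of -51.0 kcal/mol.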